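When the six-membered ring of `N#Cc1cccc([C@H]2C=CCN=N2)c1` gives up its two nitrogen atoms, what separates the path to the Z-alkene from the path to the E-alkene?

What does the ring hold? With labels it reads `N#Cc1cccc([C@H:1]2[CH:7]=[CH:4][CH2:5][N:3]=[N:2]2)c1`. Going round it, C1 carries a hydrogen and the benzene ring with its cyano group, and it is bonded to N2. N2 and N3 share a double bond. N3 is bonded to the methylene carbon C5, C5 to C4, C4 by a double bond to C7, and C7 back to C1.

Which bonds must change? Two bonds break, C1-N2 and C5-N3, and the nitrogen pair leaves as `N#N`. In the carbon chain that remains, C1-C7 rises to a double bond, C4-C5 rises to a double bond, and C7-C4 drops to a single bond. A four-carbon chain results, with the benzene ring at C1 and a methylene end at C5.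

Where, then, is the fork? The list of changing bonds is the same on both paths. The Z-alkene path runs `N#Cc1cccc([C@H:1]2[CH:7]=[CH:4][CH2:5][N:3]=[N:2]2)c1>>N#Cc1cccc(/[CH:1]=[CH:7]\[CH:4]=[CH2:5])c1.[N:3]#[N:2]`. The E-alkene path runs `N#Cc1cccc([C@H:1]2[CH:7]=[CH:4][CH2:5][N:3]=[N:2]2)c1>>N#Cc1cccc(/[CH:1]=[CH:7]/[CH:4]=[CH2:5])c1.[N:3]#[N:2]`. The two products differ in the arrangement about C1-C7 alone: the Z-alkene is `C=C/C=C\c1cccc(C#N)c1`, the E-alkene `C=C/C=C/c1cccc(C#N)c1`. Two questions stay open: how do the two breaking bonds stand at each transition state, and how high is each barrier?

Take the breaking bonds. The Z-alkene path shows lengths of 1.97 Å for C1-N2 and 1.71 Å for C5-N3 at the Z-alkene transition state. The E-alkene path shows lengths of 1.92 Å for C1-N2 and 1.68 Å for C5-N3 at the E-alkene transition state.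

Now the energies. The level is ωB97M-V/def2-TZVP//B3LYP-D3(BJ)/def2-SVP in the gas phase and the energies are given in electronic energy, unless something else is named; a barrier is counted from the reactant at its lowest located minimum. In the calculation, going from the E-alkene path to the Z-alkene path raises the barrier in electronic energy above the reactant at its lowest located minimum at ωB97M-V/def2-TZVP//B3LYP-D3(BJ)/def2-SVP in the gas phase by 3.9 kcal/mol, from 9.4 kcal/mol to 13.3 kcal/mol. On this count, the E-alkene path is favoured over the Z-alkene path, of the paths computed.

Where do the two transition states part? Reading how far the bonds have changed needs one convention: the bond orders are of Wiberg's kind, in the IAO basis, at B3LYP-D3(BJ)/def2-SVP. Where do the saddle points stand along their paths? The transition state is early in both paths. Now the bond at C1, the carbon that carries the benzene ring: C1-N2 at the Z-alkene transition state, 1.97 Å, is longer than that bond at the E-alkene transition state, 1.92 Å. As for the other breaking bond and the overall progress, the two paths are about the same in the C5-N3 distance, the mean share of their change in bond order that the two breaking bonds have made and the synchronicity, all at the transition state.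

What of the two ends of the reaction, the alkene and the nitrogen molecule set against the ring? The reaction energy in electronic energy between the separate, relaxed molecules of the two sides at ωB97M-V/def2-TZVP//B3LYP-D3(BJ)/def2-SVP in the gas phase on the E-alkene path, -40.8 kcal/mol, is lower than that on the Z-alkene path, -38.6 kcal/mol.

One question remains: what do the two barriers come to at the level of the optimised geometries? The barrier in electronic energy above the reactant at its lowest located minimum at B3LYP-D3(BJ)/def2-SVP in the gas phase on the E-alkene path, 6.1 kcal/mol, is lower than that on the Z-alkene path, 8.6 kcal/mol.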